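`Cl[C:5]([CH:3]=[CH2:2])=[CH2:8].c1coc(C[CH:4]=[O:1])c1`

Let us start with what is drawn on the board. In the first molecule, C5 carries the chlorine and stands between C3 and C8, and C2 and C8 are the two methylene ends of a chain of four carbons. In the second molecule, C4 is the aldehyde carbon, double-bonded to O1, and a methylene group joins C4 to a furan ring. Here is the step: `Cl[C:5]([CH:3]=[CH2:2])=[CH2:8].c1coc(C[CH:4]=[O:1])c1>>Cl[C:5]1=[CH:3][CH2:2][O:1][C@@H:4](Cc2ccco2)[CH2:8]1`. As drawn, from left to right, this step is a hetero-Diels-Alder reaction of a diene with a heterodienophile.

Two bonds form, C8-C4 and C2-O1, and they close a six-membered ring in the product. C5-C3 rises to a double bond, and each of C4-O1, C8-C5 and C3-C2 drops to a single bond. The chlorine stays on C5, and the furan ring hangs from the new ring through its methylene group on C4.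

That leaves two questions for us. How high is the saddle point on the way to this ring? And what number do we get for it at each level we try? We locate the saddle point and the minima on both sides at B3LYP-D3(BJ)/def2-SVP, and every other level we name is a single point on those geometries. At the saddle point the reacting atoms form a ring of six atoms, and the shape is exo. Unless something else is named, barriers are counted from the separated molecules and given in electronic energy, in the gas phase, at B3LYP-D3(BJ)/def2-SVP.

The calculation finds an 18.0 kcal/mol barrier above the separated molecules, in electronic energy at B3LYP-D3(BJ)/def2-SVP in the gas phase. For the step as a whole we write down a -29.3 kcal/mol reaction energy between the separate, relaxed molecules of the two sides, in electronic energy at B3LYP-D3(BJ)/def2-SVP in the gas phase.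

We stay with the same functional and take a second basis set. Single points on our geometries give a 21.3 kcal/mol barrier above the separated molecules, in electronic energy at B3LYP-D3(BJ)/def2-TZVP//B3LYP-D3(BJ)/def2-SVP in the gas phase. Beside it we note a -23.7 kcal/mol reaction energy between the separate, relaxed molecules of the two sides, in electronic energy at B3LYP-D3(BJ)/def2-TZVP//B3LYP-D3(BJ)/def2-SVP in the gas phase. Set against B3LYP-D3(BJ)/def2-SVP, B3LYP-D3(BJ)/def2-TZVP//B3LYP-D3(BJ)/def2-SVP raises the barrier, counted from the separated molecules, by 3.3 kcal/mol; both barriers are in electronic energy in the gas phase.

Now we keep that second basis set and take another functional. The saddle point comes out with a 23.6 kcal/mol barrier above the separated molecules, in electronic energy at M06-2X/def2-TZVP//B3LYP-D3(BJ)/def2-SVP in the gas phase. For the step as a whole we note a -31.0 kcal/mol reaction energy between the separate, relaxed molecules of the two sides, in electronic energy at M06-2X/def2-TZVP//B3LYP-D3(BJ)/def2-SVP in the gas phase. Set against B3LYP-D3(BJ)/def2-SVP, M06-2X/def2-TZVP//B3LYP-D3(BJ)/def2-SVP raises the barrier, counted from the separated molecules, by 5.6 kcal/mol; both barriers are in electronic energy in the gas phase.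

One more functional on that basis set remains for us. Here the saddle point comes out with a 24.1 kcal/mol barrier above the separated molecules, in electronic energy at ωB97X-D/def2-TZVP//B3LYP-D3(BJ)/def2-SVP in the gas phase. The step as a whole has a -30.1 kcal/mol reaction energy between the separate, relaxed molecules of the two sides, in electronic energy at ωB97X-D/def2-TZVP//B3LYP-D3(BJ)/def2-SVP in the gas phase. Set against B3LYP-D3(BJ)/def2-SVP, ωB97X-D/def2-TZVP//B3LYP-D3(BJ)/def2-SVP raises the barrier, counted from the separated molecules, by 6.1 kcal/mol; both barriers are in electronic energy in the gas phase.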